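`N#Cc1ccc(cc1)-c1[n:2][c:3]([c:10]([nH]1)-[c:7]1[cH:9]cc(cc1)F)-[c:6]1[c:1]2c(ccc[cH:5]2)nc[cH:8]1`

A: How high is the barrier for turning about C6-C3?

B: Start from the drawing: `N#Cc1ccc(cc1)-c1[n:2][c:3]([c:10]([nH]1)-[c:7]1[cH:9]cc(cc1)F)-[c:6]1[c:1]2c(ccc[cH:5]2)nc[cH:8]1`. Start and end are drawn alike, and no bond forms or breaks along the way.

A: What sits on that bond?

B: A quinoline joins through C6 to an imidazole at C3. The imidazole also carries a fluorophenyl ring through C10-C7, and on its carbon between the ring nitrogens it carries a phenyl ring bearing a nitrile. The motion is a turn about the bond that joins two aromatic rings, through the flat form.

A: Where do the numbers come from?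

B: The energies and geometries were produced by OrbMol v2 (a neural network potential).

A: Which atoms stand guard around the bond?

B: Of the four atoms beside the axis, C1 belongs to a fused ring, C8 bears a hydrogen, C10 bears an aryl ring and N2 is bare. In the quinoline, C6 and C8 lie in the pyridine ring, and C1 is a fusion carbon. H5 sits on the benzene ring, on the carbon bonded to C1.

A: Which way do the rings go through, and what happens to the twist?

B: At the saddle point C1 faces N2 and C8 faces C10. The twist of one ring against the other is about 55° in the form it leaves, 1° in the transition state and about 55° in the form it reaches. The torsion angle C1-C6-C3-C10 is 179° in the transition structure.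

A: How tight do the two edges get?

B: On the edge where C1 faces N2, the closest contact at the transition state is H5···N2 at 2.14 Å. Where C8 passes C10, the nearest approach is H8···C7 at 2.34 Å.

A: And the frame around the bond, does it give way?

B: C6-C3 runs from 1.47 Å in the form it leaves to 1.48 Å at the saddle and to 1.47 Å in the form it reaches. At the saddle point the angle C8-C6-C3 comes to 119°; it is 120° in the form it leaves and 120° in the form it reaches.

A: Does anything else move along with it?

B: The group joined through C10-C7 turns as well.

A: Now the energy: how high is it?

B: Barriers count from the first minimum, in gas-phase electronic energy, unless noted. The passage takes a climb of 4.9 kcal/mol in electronic energy to the saddle point, with 5.9 kcal/mol as the free energy of activation at 298 K (low modes after Grimme) beside it. The path was traced from one initial conformer.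

A: What was the method trained on?

B: The potential imitates ωB97M-V/def2-TZVPD.

A: And how does the start stand against the end?

B: The end minus the start is 0.0 kcal/mol in electronic energy, too little to call one the lower. The free energy of the step at 298 K comes to 0.1 kcal/mol.

A: Was the other passage, with C1 turned toward C10, followed as well?

B: The passage with C1 facing C10 was not computed.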